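Start with what is on the ring in `N#CC[C:3]1=[CH:7][C@@H:5](c2ccccc2)[N:6]=[N:8][CH2:1]1`. This is a six-membered ring of four carbons and two nitrogens, with N6 and N8 joined by a double bond. C5 sits next to N6 and carries a phenyl group and one hydrogen. C1 sits next to N8 and is a plain methylene. C3 carries the cyanomethyl group and is double-bonded to C7, and C7 links C3 to C5, so the ring alkene stands right beside the carbon with the phenyl group. The cyano group is out at the end of its side arm, one carbon away from the ring.

Two bonds break in this reaction, and both are ring bonds to nitrogen: C5-N6 and C1-N8. N6 and N8 leave as `[N:6]#[N:8]`. The carbon skeleton rearranges its double bonds in the same step. C5-C7 rises to a double bond, C3-C1 rises to a double bond, and C7-C3 drops to a single bond. N8-N6 rises to a triple bond. The two paths break and remake the very same bonds and differ only in the name of the alkene that comes out at C5 and C7. The Z-alkene path runs `N#CC[C:3]1=[CH:7][C@@H:5](c2ccccc2)[N:6]=[N:8][CH2:1]1>>N#CC[C:3](/[CH:7]=[CH:5]\c1ccccc1)=[CH2:1].[N:6]#[N:8]`, and the E-alkene path runs `N#CC[C:3]1=[CH:7][C@@H:5](c2ccccc2)[N:6]=[N:8][CH2:1]1>>N#CC[C:3](/[CH:7]=[CH:5]/c1ccccc1)=[CH2:1].[N:6]#[N:8]`.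

The forecaster reasoned that the ends of the new diene at C1 and C5 would turn toward each other at the transition state. The forecaster thought that on the E-alkene path the phenyl group would point outward and the hydrogen on C5 would turn in toward C1. On the Z-alkene path the phenyl group would have to turn inward against the hydrogens on C1, and it would tend to twist out of conjugation with the forming double bond. The forecaster assumed that the reactant at its lowest located minimum would already have the phenyl group in the outward position, and that the Z-alkene path would need a ring flip as well. The forecaster expected that the E-alkene path would have the lower barrier, and it guessed a figure for the gap between the two.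

Energies are given in electronic energy at ωB97M-V/def2-TZVP//B3LYP-D3(BJ)/def2-SVP in the gas phase, unless something else is named, and a barrier is counted from the reactant at its lowest located minimum. The blind forecast that the E-alkene path would have the lower barrier holds: the barrier in electronic energy above the reactant at its lowest located minimum at ωB97M-V/def2-TZVP//B3LYP-D3(BJ)/def2-SVP in the gas phase on the E-alkene path, 10.9 kcal/mol, is lower than that on the Z-alkene path, 14.2 kcal/mol. On the size of the gap, the blind forecast of 4.0 kcal/mol for the gap by which the E-alkene path would lie below the other, both barriers taken in electronic energy above the reactant at its lowest located minimum at ωB97M-V/def2-TZVP//B3LYP-D3(BJ)/def2-SVP in the gas phase, came out 0.7 kcal/mol too large, which counts as a hit.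

For what comes next, bond orders are Wiberg bond orders in the IAO basis, at B3LYP-D3(BJ)/def2-SVP. What does the ring look like at each transition state? The transition state is early in both paths. At the methylene end of the ring, C1-N8 has covered 26% of the way to its product bond order at the E-alkene transition state, and C1-N8 has covered 31% of the way to its product bond order at the Z-alkene transition state.

Setting the two paths side by side, the E-alkene path is favoured over the Z-alkene path, of the paths computed, and the barrier in electronic energy above the reactant at its lowest located minimum at ωB97M-V/def2-TZVP//B3LYP-D3(BJ)/def2-SVP in the gas phase of the Z-alkene path lies 3.3 kcal/mol above that of the E-alkene path.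

What sets the two transition states apart? One number to compare is the synchronicity: the synchronicity at the E-alkene transition state, 0.74, is smaller than that at the Z-alkene transition state, 0.81. For the two breaking bonds, the two paths are about the same in the mean share of their change in bond order that the two breaking bonds have made and the share of its change in bond order that C5-N6 has made, all at the transition state.

Next come the finished products, the diene on each path with its dinitrogen set free: the reaction energy in electronic energy between the separate, relaxed molecules of the two sides at ωB97M-V/def2-TZVP//B3LYP-D3(BJ)/def2-SVP in the gas phase on the Z-alkene path, -35.8 kcal/mol, is higher than that on the E-alkene path, -40.3 kcal/mol.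

The method behind the optimised structures gives its own pair of barriers: the barrier in electronic energy above the reactant at its lowest located minimum at B3LYP-D3(BJ)/def2-SVP in the gas phase on the E-alkene path, 7.5 kcal/mol, is lower than that on the Z-alkene path, 9.9 kcal/mol.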